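What happens, bond by bond, in the step `Fc1ccc([C:4]#[N+:8][O-:6])cc1.C/[CH:2]=[CH:3]/C(F)(F)F>>C[C@@H:2]1[C:4](c2ccc(F)cc2)=[N:8][O:6][C@H:3]1C(F)(F)F`?

Let us start with the bonds that have to be made, and read them off the labels. Two bonds form: C4-C2 and O6-C3. Neither exists on the left of the arrow, and both stand in the drawing on the right. No bond is lost outright. Some bonds already present are still worth keeping in view. C2-C3 is drawn double on the left and drops to a single bond. C4-N8 is drawn triple on the left and double on the right. O6-N8 is drawn single on both sides, with a formal plus charge on N8 and a formal minus charge on O6 on the left, and neutral atoms on the right.

Now look at what each partner brings. In one molecule, C4 carries the fluorophenyl ring and is joined to N8, and N8 is joined to O6, so the reacting atoms there form a chain with C4 and O6 at its ends. In the other molecule, C2 carries a methyl group and C3 carries a trifluoromethyl group, and the double bond joins the two. C4 meets C2, and O6 meets C3. The molecule on the right holds a five-membered ring. Walking round it, you pass C4, N8, O6, C3 and C2, and then come back to C4.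

The step drawn here, read from left to right, is a 1,3-dipolar cycloaddition of a nitrile oxide to an alkene.

Here are the terms of the calculation. The level is B3LYP-D3(BJ)/def2-SVP in the gas phase and the energies are given in electronic energy, unless something else is named; a barrier is counted from the complex of the two partners. The charges are IAO charges and the bond orders are of Wiberg's kind, in the IAO basis. The path has a single stage.

To follow that path, keep your eye on two pairs of atoms, C4 with C2 and O6 with C3. 3% into the stretch of the path in which the bonds change, the electronic energy at B3LYP-D3(BJ)/def2-SVP in the gas phase stands at 12.9 kcal/mol above the complex of the two partners; C4-C2 is 2.56 Å long (bond order 0.06), O6-C3 is 2.56 Å long (0.05).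

Where does the transition state lie? The transition state lies at 35% of the stretch of the path in which the bonds change.

How high does it stand? The calculation gives an 18.9 kcal/mol barrier at B3LYP-D3(BJ)/def2-SVP in the gas phase, in electronic energy, above the complex of the two partners. Right beside it stands a 21.0 kcal/mol barrier at ωB97M-V/def2-TZVP//B3LYP-D3(BJ)/def2-SVP in the gas phase, in electronic energy, above the complex of the two partners.

How far have the two forming bonds come at that saddle point? Early or late is judged here by the bond orders: on average the two forming bonds have come 28% of their way at the transition state (early under 40%, late over 60%), which makes it early; the place on the way, in per cent of the stretch, is a second measure.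

Now look again at C4-C2 and O6-C3, this time towards the close of the stretch. 98% into the stretch of the path in which the bonds change, the electronic energy at B3LYP-D3(BJ)/def2-SVP in the gas phase stands at 22.2 kcal/mol below the complex of the two partners; C4-C2 is 1.57 Å long (bond order 0.95), O6-C3 is 1.60 Å long (0.85). The path goes on beyond the point at 98% of that stretch: the energy there is still 11.4 kcal/mol above the minimum at the product end of the path. The step has a reaction energy of -33.6 kcal/mol at B3LYP-D3(BJ)/def2-SVP in the gas phase, in electronic energy, between the minima at the two ends of the path. B3LYP-D3(BJ)/def2-SVP puts this step's reaction energy too high: on the same geometries ωB97M-V/def2-TZVP gives -42.7 kcal/mol.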